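Two new bonds have to be made in `C[c:3]1o[c:4](C)[cH:8][cH:2]1.Fc1cc(F)cc([CH:1]=[O:5])c1>>C[C@:3]12O[C@:4](C)([CH:8]=[CH:2]1)[O:5][C@H:1]2c1cc(F)cc(F)c1`: C3-C1 and C4-O5. What do the drawn structures tell about them? C3 and C4 are the two ring carbons that carry a methyl group, each bonded to the oxygen of the five-membered ring. C1 is the carbonyl carbon, which bears the difluorophenyl ring, and O5 is its oxygen. In the product, C1-O5 drops to a single bond, C3-C2 drops to a single bond, C8-C4 drops to a single bond, and C2-C8 rises to a double bond. The step drawn here, read from left to right, is a hetero-Diels-Alder reaction of a diene with a heterodienophile.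

What has to be known before a barrier can be quoted? To begin with, which structures are in play. The saddle point and the minima on both sides were optimised at B3LYP-D3(BJ)/def2-SVP, and every other level here is a single point on those structures. At that saddle point the reacting atoms form a ring of six atoms, and the transition state is exo. How high is the barrier, and how far does the number differ from level to level? Here the level is B3LYP-D3(BJ)/def2-SVP in the gas phase, energies are told in electronic energy and a barrier is measured from the separated molecules, save where something else is named. The calculation puts the saddle point at a 19.8 kcal/mol barrier above the separated molecules, in electronic energy at B3LYP-D3(BJ)/def2-SVP in the gas phase.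

What do single points say of this same saddle point? A first answer is a 28.8 kcal/mol barrier above the separated molecules, in electronic energy at B3LYP/6-31G(d)//B3LYP-D3(BJ)/def2-SVP in the gas phase. Does a second one repeat that number? The next single point yields a 23.4 kcal/mol barrier above the separated molecules, in electronic energy at B3LYP-D3(BJ)/def2-TZVP//B3LYP-D3(BJ)/def2-SVP in the gas phase. A third brings an 18.2 kcal/mol barrier above the separated molecules, in electronic energy at M06-2X/6-31G(d)//B3LYP-D3(BJ)/def2-SVP in the gas phase. Two remain to be heard. The fourth comes out as a 21.0 kcal/mol barrier above the separated molecules, in electronic energy at ωB97X-D/6-311+G(d,p)//B3LYP-D3(BJ)/def2-SVP in the gas phase. The fifth gives a 19.7 kcal/mol barrier above the separated molecules, in electronic energy at ωB97M-V/def2-TZVP//B3LYP-D3(BJ)/def2-SVP in the gas phase.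

Now the other end of the path: what separates the two reactants from the finished product? The step as drawn comes to a 5.5 kcal/mol reaction energy between the separate, relaxed molecules of the two sides, in electronic energy at B3LYP-D3(BJ)/def2-SVP in the gas phase. Taken in the same order, the first two single points bring a 13.7 kcal/mol reaction energy between the separate, relaxed molecules of the two sides, in electronic energy at B3LYP/6-31G(d)//B3LYP-D3(BJ)/def2-SVP in the gas phase and a 9.7 kcal/mol reaction energy between the separate, relaxed molecules of the two sides, in electronic energy at B3LYP-D3(BJ)/def2-TZVP//B3LYP-D3(BJ)/def2-SVP in the gas phase. The third and fourth give a -2.3 kcal/mol reaction energy between the separate, relaxed molecules of the two sides, in electronic energy at M06-2X/6-31G(d)//B3LYP-D3(BJ)/def2-SVP in the gas phase and a 1.8 kcal/mol reaction energy between the separate, relaxed molecules of the two sides, in electronic energy at ωB97X-D/6-311+G(d,p)//B3LYP-D3(BJ)/def2-SVP in the gas phase. The fifth yields a -1.0 kcal/mol reaction energy between the separate, relaxed molecules of the two sides, in electronic energy at ωB97M-V/def2-TZVP//B3LYP-D3(BJ)/def2-SVP in the gas phase.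

How far, then, does each barrier lie from the one at the level of the geometry, and in which direction? Again the order stays as it was. Going from B3LYP-D3(BJ)/def2-SVP to B3LYP/6-31G(d)//B3LYP-D3(BJ)/def2-SVP, in electronic energy in the gas phase, raises the barrier, counted from the separated molecules, by 9.0 kcal/mol. Next, going from B3LYP-D3(BJ)/def2-SVP to B3LYP-D3(BJ)/def2-TZVP//B3LYP-D3(BJ)/def2-SVP, in electronic energy in the gas phase, raises the barrier, counted from the separated molecules, by 3.6 kcal/mol. For the third single point, going from B3LYP-D3(BJ)/def2-SVP to M06-2X/6-31G(d)//B3LYP-D3(BJ)/def2-SVP, in electronic energy in the gas phase, lowers the barrier, counted from the separated molecules, by 1.6 kcal/mol. As for the fourth, going from B3LYP-D3(BJ)/def2-SVP to ωB97X-D/6-311+G(d,p)//B3LYP-D3(BJ)/def2-SVP, in electronic energy in the gas phase, raises the barrier, counted from the separated molecules, by 1.2 kcal/mol. And for the fifth, going from B3LYP-D3(BJ)/def2-SVP to ωB97M-V/def2-TZVP//B3LYP-D3(BJ)/def2-SVP, in electronic energy in the gas phase, moves the barrier, counted from the separated molecules, by 0.1 kcal/mol: the two values count as about the same.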